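Take the ring of four reacting atoms at the saddle point of this reaction: `C=[C:6]([NH2:7])[N:3](C)[C:4]#N>>C=[C:6]=[N:3]C.N#[C:4][NH2:7]`. In this step a carbon-nitrogen bond forms, two carbon-nitrogen bonds break and a carbon-nitrogen single bond becomes a double bond; the steps of its class, steps that start from one molecule, taken from a public data set and computed anew, all share this pattern of bonds between the same elements. The sorting looks at the changing bonds and at which of them share an atom, at nothing beyond in the molecule; the members hold up to 10 non-hydrogen atoms. Which atoms make up that ring at the saddle point? Read round it and you meet N3, C4, N7 and C6. What do these atoms carry in the starting molecule, `C=[C:6]([NH2:7])[N:3](C)[C:4]#N`? C6 holds a methylene end through a double bond, and single bonds join it to N3 and to N7. N7 is an amino nitrogen with two hydrogens. N3 bears a methyl group beside C6, and its third bond goes to C4, the carbon of the cyano group. What has to happen to these atoms? The amino group changes carbon: C6-N7 breaks and N7-C4 forms. N3-C4 breaks as well, which cuts the cyano carbon away from N3, and N3-C6 rises to a double bond. What do you have at the product end? One molecule has become two. In `C=[C:6]=[N:3]C`, C6 stands between two double bonds, and N3 bears just the methyl group beside C6. In `N#[C:4][NH2:7]`, C4 now bears the amino group. B3LYP-D3(BJ)/def2-SVP, gas phase, for energies, geometries and harmonic frequencies alike; in this class one molecule passes through the saddle point, and both barriers count from the minimum at the reactant end of the path. At absolute zero the vibrations still hold energy, the zero-point energy; its change up to the saddle point corrects the electronic barrier. -1.8 kcal/mol: that is the correction of this step, whose barrier is 68.7 kcal/mol in electronic energy and 66.9 kcal/mol with zero-point energy. -2.5 kcal/mol is the median correction over 156 of the class's steps, and -3.6 kcal/mol to -1.6 kcal/mol holds four in five of them; the step told here lies inside that range. On a further step of the class take 2.5 kcal/mol off the electronic barrier and keep a margin of 1.1 kcal/mol: that held in at least four of five counted steps. On this step the rule predicts 66.2 kcal/mol, the calculation finds 66.9 kcal/mol, 0.7 kcal/mol away, inside the margin.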